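The forecaster could see the two drawn structures, the list of bonds that change, and the setting of the calculation; it could see no geometry of the saddle point, no energy and no bond order. The reactant is `C[C@H:8]([C:1]#[CH:2])[OH:6]`, a secondary alcohol in which C8 carries a methyl group, the hydroxyl oxygen O6 and the ethynyl unit made of C1 and C2. The product is `C[CH:8]=[C:1]=[CH:2][OH:6]`, in which the same oxygen sits on C2 and the three carbons C8, C1 and C2 are joined by two cumulated double bonds. Between the two drawings O6-C2 forms and C8-O6 breaks. As drawn, C1-C2 drops to a double bond and C8-C1 rises to a double bond. The reacting atoms C8, C1, C2 and O6 make up a ring of four atoms at the transition state.

From these drawings the forecaster reasoned that the carbon chain would be close to linear on both sides. It reasoned that the oxygen would have to bridge a wide span from the side while the chain bends. Both carbon-oxygen contacts were therefore expected to be long at the transition state. The forecaster pictured a hydroxyl fragment kept only weakly over the carbon fragment. The forecaster argued that nothing is present to stabilise the departing hydroxyl group, so the barrier should be high, though it should stay below the cost of cleaving the carbon-oxygen bond outright. The methyl group on C8 was expected to take a little off that value. The forecaster thought of related hydroxyl shifts in allylic systems and would place the barrier within their range. The forecaster judged that the energy difference between the two sides would be small next to the barrier, so the transition state should be central. On the two lengths, the forecaster reasoned that the more substituted C8 would support a longer contact. It reasoned that the new bond to C2 would be the shorter one in the product, so the breaking distance should exceed the forming one slightly.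

The data set of Grambow, Pattanaik and Green reports no path followed down from this saddle point; it checked that the motion of the imaginary mode fits the bonds that change. The saddle point and the energies at ωB97X-D3/def2-TZVP are the set's: electronic energies in the gas phase, each side as the set optimised it. Ours, at B3LYP-D3(BJ)/def2-SVP on the set's geometries, are the bond orders (Wiberg, IAO basis), the IAO charges and any energy named at that level.

The geometry comes first. In the reactant the optimised structure has C8-O6 measuring 1.42 Å in the reactant, and the same pair of atoms appears at the saddle point with C8-O6 measuring 1.68 Å at the transition state. For this breaking bond, the forecast of 2.15 Å for C8-O6 is 0.47 Å longer than the calculated value. The other contact of the oxygen is the new one, with O6-C2 measuring 1.65 Å and O6-C2 measuring 1.37 Å in the product. The blind forecast of 2.00 Å for O6-C2 at the transition state is 0.35 Å longer than the calculated value. The stationary point carries a single imaginary frequency of 410i cm-1.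

The bond orders describe the same picture from another side. The oxygen holds a bond order of 0.63 for O6-C2 at the transition state and a bond order of 0.62 for C8-O6. In the carbon chain the analysis finds a bond order of 2.05 for C1-C2 and a bond order of 1.13 for C8-C1. Expressed as shares of the change between reactant and product, O6-C2 has made 59% of its change in bond order, and C8-O6 has made 36% of its change in bond order. For the pair, the two forming and breaking bonds have made 47% of their change in bond order on average. As to where the saddle point stands between the two sides, the blind forecast that the transition state would be central holds: this is a central transition state.

The charges on the oxygen are -0.53 e on O6 in the reactant and -0.44 e on O6 at the transition state. The terminal carbon has -0.23 e on C2 in the reactant and -0.06 e on C2 at the transition state.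

The energies remain. The two sides are separated by a reaction energy of -2.3 kcal/mol. The back reaction faces a reverse barrier of 70.2 kcal/mol above the product. In the forward direction the data set has a barrier of 67.9 kcal/mol above the reactant. Against that figure, the blind forecast of 76.0 kcal/mol for the barrier lies 8.1 kcal/mol over the calculated value.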